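`CC[C:5]#[N+:6][CH-:4]/[C:9](C)=[N:1]/c1cccnc1`

Which bonds have to be made and broken among the labelled atoms C5, N6, C4, C9 and N1 can be read from the drawn reaction: `CC[C:5]#[N+:6][CH-:4]/[C:9](C)=[N:1]/c1cccnc1>>CC[c:5]1[n:6][cH:4][c:9](C)[n:1]1-c1cccnc1`. As drawn, from left to right, this step is a ring closure of a C-imidoyl nitrile ylide to an imidazole. C5-N1 is the one bond to be made, and none is drawn as broken. The open chain runs C5, N6, C4, C9, N1. C5 carries the ethyl group and is triply bonded to N6, which bears the formal positive charge. N6 is joined to C4, a CH carbon with the formal negative charge. C4 is singly bonded to C9, which carries a methyl group and is doubly bonded to N1. N1 carries a pyridine ring, attached at a ring carbon one atom removed from the ring nitrogen. As C5-N1 forms, the two ends of the chain join. C5-N6 drops from a triple to a double bond, C9-N1 drops to a single bond, and C4-C9 rises to a double bond. The new five-membered ring carries no formal charge, and N1 now bears three bonds to carbon: to C5, to C9 and to the pyridine ring. Electronic energies in the gas phase, barriers from the reactant at its lowest located minimum; both levels on geometries from B3LYP-D3(BJ)/def2-SVP. 2.0 kcal/mol at M06-2X/def2-TZVP, 0.7 kcal/mol at ωB97M-V/def2-TZVP: this step's barrier moves by -1.3 kcal/mol between the two. The median move among 77 steps of its class computed alike is -1.3 kcal/mol; the middle eight tenths reach from -1.8 kcal/mol to +0.8 kcal/mol: this step lies inside that span. In size the class's median move, -1.3 kcal/mol, stays under the allowance, so the allowance matters more; the barrier at ωB97M-V/def2-TZVP of a next step computed alike is estimated by its barrier at M06-2X/def2-TZVP with the class's median added, give or take 2.1 kcal/mol: the sum lay that near in eight of ten or more of the steps counted. With nothing added this step's barriers at M06-2X/def2-TZVP and at ωB97M-V/def2-TZVP lie 1.3 kcal/mol apart; the class's median added gives a sum of 0.7 kcal/mol, 0.0 kcal/mol away: within the allowance. The 77 steps counted do not include this step.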